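Six reacting atoms make up a ring at the saddle point of this step, and the reaction as drawn names all but the moving hydrogen: `C=[CH:4][CH:3](C)[OH:9].O=[C:7]=[NH:1]>>C[CH:3]=[O:9].C=[CH:4][C:7](=O)[NH2:1]`. Around the ring run O9, H9, N1, C7, C4 and C3. What has to be known ahead of any energy is which bonds change. C7-C4 forms and N1-H9 forms; C3-C4 breaks and O9-H9 breaks. C3-O9 rises to a double bond, and C7-N1 drops to a single bond. H9 passes from O9 to N1, C4 passes from C3 to C7, and the two products are `CC=O` and `C=CC(N)=O`. Where do the structures themselves come from? The saddle point and the minima on both sides were optimised at B3LYP-D3(BJ)/def2-SVP, the geometry's own level, and each other level is a single point on those geometries. A sceptic needs three answers. How high is the barrier at the geometry's own level? What do the other levels give for the same saddle point? How far does each differ from the geometry's own level? For the energies that follow, barriers are counted from the separated molecules; unless something else is named they are given in electronic energy, in the gas phase, at B3LYP-D3(BJ)/def2-SVP. The calculation gives a 41.0 kcal/mol barrier in electronic energy above the separated molecules at B3LYP-D3(BJ)/def2-SVP in the gas phase. Between the two sides of the reaction stands a reaction energy of -6.3 kcal/mol in electronic energy between the separate, relaxed molecules of the two sides at B3LYP-D3(BJ)/def2-SVP in the gas phase. What becomes of these two numbers at M06-2X/def2-TZVP? The saddle point now stands at a 51.0 kcal/mol barrier in electronic energy above the separated molecules at M06-2X/def2-TZVP//B3LYP-D3(BJ)/def2-SVP in the gas phase. For the two sides, the single points yield a reaction energy of -2.0 kcal/mol in electronic energy between the separate, relaxed molecules of the two sides at M06-2X/def2-TZVP//B3LYP-D3(BJ)/def2-SVP in the gas phase. How large is the shift? Set against B3LYP-D3(BJ)/def2-SVP, M06-2X/def2-TZVP//B3LYP-D3(BJ)/def2-SVP raises the barrier, counted from the separated molecules, by 9.9 kcal/mol, both in electronic energy in the gas phase. The same questions go to the last set of single points. The one on the saddle point yields a 51.5 kcal/mol barrier in electronic energy above the separated molecules at ωB97M-V/def2-TZVP//B3LYP-D3(BJ)/def2-SVP in the gas phase. Those on the two sides bring a reaction energy of -3.8 kcal/mol in electronic energy between the separate, relaxed molecules of the two sides at ωB97M-V/def2-TZVP//B3LYP-D3(BJ)/def2-SVP in the gas phase. And the shift for this last level? Set against B3LYP-D3(BJ)/def2-SVP, ωB97M-V/def2-TZVP//B3LYP-D3(BJ)/def2-SVP raises the barrier, counted from the separated molecules, by 10.4 kcal/mol, both in electronic energy in the gas phase.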